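`C[N-:9][N+:4]#[C:2]C(F)(F)F.CNC(=O)[CH:5]=[CH2:1]`

The ring of atoms in which the bonds change has five members at the saddle point: N9, N4, C2, C1 and C5. The reaction that carries them is drawn as `C[N-:9][N+:4]#[C:2]C(F)(F)F.CNC(=O)[CH:5]=[CH2:1]>>CNC(=O)[C@@H:5]1[N:9](C)[N:4]=[C:2](C(F)(F)F)[CH2:1]1`. As drawn, from left to right, this step is a 1,3-dipolar cycloaddition of a nitrile imine to an alkene.

The nitrile imine, `C[N-:9][N+:4]#[C:2]C(F)(F)F`, brings three of these atoms in a chain. N9 stands at one end of the chain; it carries the formal negative charge and a methyl group. N4 stands in the middle, carries the formal positive charge and is joined to C2 by a triple bond as drawn. C2 stands at the other end and bears the trifluoromethyl group. The alkene, `CNC(=O)[CH:5]=[CH2:1]`, brings the other two atoms. C1 is a methylene end with two hydrogens, joined by the double bond to C5. C5 bears one hydrogen and the methylamide group, attached through its carbonyl carbon, and the methyl group of that amide sits on the amide nitrogen.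

The product, `CNC(=O)[C@@H:5]1[N:9](C)[N:4]=[C:2](C(F)(F)F)[CH2:1]1`, is a neutral five-membered ring of three carbons and two nitrogens. Reading the labels across the arrow gives the bond changes. Two bonds form. C2-C1 joins the carbon that bears the trifluoromethyl group to the methylene end. N9-C5 joins the nitrogen that bears the methyl group to the carbon that bears the amide. C1-C5 drops to a single bond. C2-N4 drops to a double bond, the one double bond of the drawn ring. N9-N4 is drawn as a single bond on both sides of the arrow. The formal charges on N9 and N4 are gone in the product.

Each substituent stays on its atom: the trifluoromethyl group on C2, the methyl group on N9 and the methylamide group on C5. In the drawn ring, C1 lies between C2 and C5, and N4 lies between C2 and N9. C5 therefore has N9, C1, the carbonyl carbon and one hydrogen as its four neighbours, and it is drawn as a stereocentre.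

A bond's progress is the share made of its change in Wiberg bond order from end to end of the path; the energies, electronic, in the gas phase, at B3LYP-D3(BJ)/def2-SVP, count from the complex of the two partners. This step's barrier is 5.7 kcal/mol and its reaction energy -61.2 kcal/mol. The saddle point in numbers: C2-C1 2.35 Å (bond order 0.24) and N9-C5 2.49 Å (bond order 0.16). The 273 steps of its class, computed alike, have a median of 23% for how far the two forming bonds have come at the saddle point, and eight of ten lie between 19% and 26%; here it is 20% on the mean: this step lies at the lower edge of that span, within a point of its end. Cut in two at their median reaction energy, -56.0 kcal/mol, these steps part so: the more downhill half has its saddle points at a median of 22%, the other half at 25%: in this class the bonds have come less far at the saddle points of the more downhill steps; this step is of the more downhill half. Its class beside two others computed alike, in the order of their median reaction energies; each gives that median and the median of how far the bonds have come at the saddle points: this step's class, 273 steps: -56.0 kcal/mol, 23%; a transfer of two hydrogens from an amine borane to an imine, 36 steps: -19.1 kcal/mol, 38%; a loss of dihydrogen from a five-membered ring (a 1,4-elimination across the ring), 128 steps: +10.1 kcal/mol, 47%. On a next step of this step's class allow for 4 points to either side of the class's median: eight of ten or more of its steps lie within that; less far the more downhill that next step is.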